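Notes to self on this anion, starting from the drawing: `C[C:5](=[O:4])[C@@:1](C1CC1)([O-:8])[CH:9]1CC1>>C[C@@:5]([O-:4])([C:1](C1CC1)=[O:8])[CH:9]1CC1`. C1 carries the alkoxide oxygen O8, two cyclopropyl rings and the acetyl carbon C5. C5 carries the methyl group and the double bond to O4. C9 is the ring carbon bonded to C1 on the left side. On the right side C9 is bonded to C5, and C1 is a ketone carbon that keeps the other cyclopropyl ring. C5 now holds O4 as its alkoxide oxygen, along with the methyl group and the ring that arrived. The negative charge stands on O8 on the left and on O4 on the right. Both rings keep three carbons on both sides.

The step drawn here, read from left to right, is an alpha-ketol rearrangement of an alkoxide, a carbon group passing from the carbinol carbon to the carbonyl carbon.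

So read the bonds off the two sides: C1-C9 breaks and C9-C5 forms in the same step. O8-C1 rises to a double bond, and C5-O4 drops to a single bond.

How high should this be? The forecaster pictured the alkoxide on C1 pushing electrons toward the carbonyl at C5. It expected C9 to bridge both carbons in a three-centre saddle point. A cyclopropyl ring was thought to migrate more readily than a plain alkyl chain. The forecaster reasoned that the bent bonds of the ring should stabilise the bridge. It also expected some relief from moving one ring off a carbon that bears two.

What about the two ends? The forecaster reasoned that the new ketone at C1 would gain from conjugation with its cyclopropyl ring. It expected the alkoxide centre, in moving from C1 to C5, to pay a small price for swapping a ring for the methyl group. The forecaster concluded that the step should run downhill overall.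

Now the numbers. What follows is electronic energy at ωB97M-V/def2-TZVP on geometries from B3LYP-D3(BJ)/ma-def2-SVP (with p functions on hydrogen) in a conductor-like polarizable continuum model of water wherever nothing else is named, with each barrier counted from the reactant at its lowest located minimum; the geometries were optimised in that medium too. The calculation puts the saddle point at a 22.7 kcal/mol barrier in electronic energy above the reactant at its lowest located minimum at ωB97M-V/def2-TZVP//B3LYP-D3(BJ)/ma-def2-SVP (with p functions on hydrogen) in a conductor-like polarizable continuum model of water. The blind forecast of 17.0 kcal/mol for the barrier in electronic energy above the reactant at its lowest located minimum at ωB97M-V/def2-TZVP//B3LYP-D3(BJ)/ma-def2-SVP (with p functions on hydrogen) in a conductor-like polarizable continuum model of water lies 5.7 kcal/mol under the calculated value.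

Same geometries, other functionals and basis sets: the barrier in electronic energy above the reactant at its lowest located minimum in a conductor-like polarizable continuum model of water, always with the saddle point and the minima on both sides as optimised at B3LYP-D3(BJ)/ma-def2-SVP (with p functions on hydrogen), comes to 18.8 kcal/mol at B3LYP-D3(BJ)/ma-def2-SVP (with p functions on hydrogen), 17.9 kcal/mol at B3LYP-D3(BJ)/def2-TZVP, 21.8 kcal/mol at M06-2X/def2-TZVP and 22.7 kcal/mol at ωB97M-V/def2-TZVP.

Then the continuum medium, starting with the weakest entry in my notes' order. Going from the gas phase to a conductor-like polarizable continuum model of dichloromethane at B3LYP-D3(BJ)/ma-def2-SVP (with p functions on hydrogen), both on the geometries optimised in a conductor-like polarizable continuum model of water, in electronic energy, raises the barrier, counted from the reactant at its lowest located minimum, by 1.6 kcal/mol. Next, going from the gas phase to a conductor-like polarizable continuum model of acetonitrile at B3LYP-D3(BJ)/ma-def2-SVP (with p functions on hydrogen), both on the geometries optimised in a conductor-like polarizable continuum model of water, in electronic energy, raises the barrier, counted from the reactant at its lowest located minimum, by 1.8 kcal/mol. Finally, going from the gas phase to a conductor-like polarizable continuum model of water at B3LYP-D3(BJ)/ma-def2-SVP (with p functions on hydrogen), both on the geometries optimised in a conductor-like polarizable continuum model of water, in electronic energy, raises the barrier, counted from the reactant at its lowest located minimum, by 1.9 kcal/mol.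

Where does the step lead? The computed path ends with a reaction energy of -3.7 kcal/mol in electronic energy between the minima at the two ends of the path at ωB97M-V/def2-TZVP//B3LYP-D3(BJ)/ma-def2-SVP (with p functions on hydrogen) in a conductor-like polarizable continuum model of water. Its geometry level gives a reaction energy of -3.9 kcal/mol in electronic energy between the minima at the two ends of the path at B3LYP-D3(BJ)/ma-def2-SVP (with p functions on hydrogen) in a conductor-like polarizable continuum model of water. The step also has a reaction energy of -2.0 kcal/mol in electronic energy between the separate, relaxed molecules of the two sides at ωB97M-V/def2-TZVP//B3LYP-D3(BJ)/ma-def2-SVP (with p functions on hydrogen) in a conductor-like polarizable continuum model of water. On this last quantity, the blind forecast of -3.0 kcal/mol for the reaction energy in electronic energy between the separate, relaxed molecules of the two sides at ωB97M-V/def2-TZVP//B3LYP-D3(BJ)/ma-def2-SVP (with p functions on hydrogen) in a conductor-like polarizable continuum model of water lies 1.0 kcal/mol under the calculated value and counts as a hit.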